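What could the forecaster see, and what not? The forecaster could see the structures, the bonds that change, the level and the medium; it could see no number of the calculation. The step as drawn is `C1CC1[CH2:4][OH:6].C1C[C:1](=[O:8])C1>>C1CC1[CH:4]=[O:6].C1C[CH:1]([OH:8])C1`. As drawn, from left to right, this step is an uncatalysed transfer of two hydrogens from an alcohol to a carbonyl group. Partner A is `[OH:6][CH2:4]C1CC1`, which bears C4, H4, O6 and H6, and partner B is `[O:8]=[C:1]1CCC1`, which bears C1 and O8. Partner A carries a three-membered ring, and the carbonyl carbon of partner B sits in a four-membered ring. H4 leaves C4 for C1, and H6 leaves O6 for O8. C4-O6 rises to a double bond, and C1-O8 drops to a single bond.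

The forecaster reasoned that no metal or catalyst mediates the step, so the barrier should be high because two bonds to hydrogen must break at once. It reasoned that the ring on C4 would stabilise positive character developing at that carbon. It expected C1 to be unusually receptive because the ring angle there would relax as that carbon turned tetrahedral. The forecaster judged that both effects would pull the barrier down, but that the cost of the uncatalysed step would still dominate. It expected the step to be nearly thermoneutral, and it concluded that the transition state should be central. The forecaster pictured H4 close to midway between C4 and C1. It expected H6-O8 to be the shorter of the two forming bonds because a bond from oxygen to hydrogen is short and a transfer between two oxygens should be easy.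

Is there a proper saddle point at all? The calculation locates one with a single imaginary frequency of 1446i cm-1. The path runs in one stage. Which bonds carry that motion? Of the stretching of the four forming and breaking bonds in the imaginary mode, H6-O8 makes up 33%, and of the stretching of the four forming and breaking bonds in the imaginary mode, H4-C1 makes up 18%.

Where does H4 stand? Its new bond to C1 ends up with an H4-C1 distance of 1.11 Å at the product end of the path, and the optimised structure has an H4-C1 distance of 1.33 Å at the transition state. For this distance, the forecast of 1.35 Å for H4-C1 was 0.02 Å too long, which counts as a hit. And H6? Its new bond to O8 ends up with an H6-O8 distance of 0.98 Å at the product end of the path, and the computed structure has an H6-O8 distance of 1.21 Å at the transition state. The forecast of 1.20 Å for H6-O8 was 0.01 Å too short, which counts as a hit. The bonds that break start from an H4-C4 distance of 1.11 Å at the reactant end of the path and an O6-H6 distance of 0.97 Å. The computed structure shows an H4-C4 distance of 1.34 Å at the transition state and an O6-H6 distance of 1.18 Å.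

Distances need a scale, and for that, by bond order is meant the Wiberg bond order in the IAO basis, by charge the IAO charge, at B3LYP-D3(BJ)/def2-SVP. The bond order of H4-C1 at the transition state, 0.46, and that of H6-O8, 0.42, are about the same. The bond order of H4-C4 at the transition state, 0.46, and that of O6-H6, 0.45, are about the same. The carbon-oxygen bonds of the two partners come in with a bond order of 1.30 for C4-O6 at the transition state and a bond order of 1.33 for C1-O8. On average the four forming and breaking bonds stand at 50% of their change in bond order. H4-C1, H6-O8, H4-C4 and O6-H6 are about equally far along at the transition state. The blind forecast that the transition state would be central holds: the saddle point is central.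

Does charge pass between the partners? Partner A has given up 0.21 e of charge at the transition state, and partner B has taken up 0.21 e of charge at the transition state. The frontier orbitals come next. The gap from the HOMO of partner A to the LUMO of partner B at B3LYP-D3(BJ)/def2-SVP, 6.5 eV, is smaller than the gap from the HOMO of partner B to the LUMO of partner A at B3LYP-D3(BJ)/def2-SVP, 8.1 eV.

Now the energies, where the level is ωB97M-V/def2-TZVP//B3LYP-D3(BJ)/def2-SVP in the gas phase, the energies are given in electronic energy and a barrier is counted from the complex of the two partners, unless something else is named. What does it cost to deform each partner? The electronic distortion energy of partner A at B3LYP-D3(BJ)/def2-SVP in the gas phase, 47.3 kcal/mol, is larger than that of partner B, 17.0 kcal/mol. And what of the contact between them? The calculation has an electronic interaction energy of -42.5 kcal/mol between the two distorted partners at the transition state at B3LYP-D3(BJ)/def2-SVP in the gas phase. The 47.3 kcal/mol of electronic energy to distort partner A, the 17.0 kcal/mol of electronic energy to distort partner B and the electronic interaction energy of -42.5 kcal/mol between them add up to the barrier of 21.8 kcal/mol in electronic energy above the separated molecules at B3LYP-D3(BJ)/def2-SVP in the gas phase. How do the two ends of the path compare? The calculation returns a 0.8 kcal/mol reaction energy between the minima at the two ends of the path, in electronic energy at ωB97M-V/def2-TZVP//B3LYP-D3(BJ)/def2-SVP in the gas phase. Last, how high is the saddle point? The step carries a barrier that comes to 36.6 kcal/mol above the complex of the two partners, in electronic energy at ωB97M-V/def2-TZVP//B3LYP-D3(BJ)/def2-SVP in the gas phase. The blind forecast of 39.0 kcal/mol for the barrier in electronic energy above the complex of the two partners at ωB97M-V/def2-TZVP//B3LYP-D3(BJ)/def2-SVP in the gas phase was 2.4 kcal/mol too high.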